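How far along its path does the saddle point of this step lie, and where does that stand among steps of its kind?

Let us begin with what the drawing itself tells us about the groups around the reacting atoms: `CC(C)(C)[CH:2]=[N+:4]=[N-:1].COC(=O)[C:8]#[C:6]C(F)(F)F>>COC(=O)[C:8]1=[C:6](C(F)(F)F)[N:1]=[N:4][C@@H:2]1C(C)(C)C`

As drawn, from left to right, this step is a 1,3-dipolar cycloaddition of a diazo compound to an alkyne.

Take the diazo compound, `CC(C)(C)[CH:2]=[N+:4]=[N-:1]`. Its carbon C2 carries a tert-butyl group and one hydrogen, and it is double-bonded to N4. N4 is in turn double-bonded to N1, and neither nitrogen carries a group of any kind. As drawn, N4 has a formal positive charge and N1 a formal negative charge.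

Now the alkyne, `COC(=O)[C:8]#[C:6]C(F)(F)F`. C8 and C6 are joined by a triple bond, and neither carbon carries a hydrogen. C8 bears a methyl ester group, attached through its carbonyl carbon, and C6 bears a trifluoromethyl group. The two ends of the alkyne therefore differ, and the labels tell us which end meets which atom of the diazo compound. C8, the carbon with the ester group, meets C2, the carbon with the tert-butyl group. C6, the carbon with the trifluoromethyl group, meets the end nitrogen N1.

Next, the bonds. Two bonds form: C2-C8 and N1-C6. As drawn, nothing breaks. C2-N4 drops to a single bond. C8-C6, a triple bond in the alkyne, is a double bond in the product. N4-N1 is drawn double on both sides of the arrow, while the formal charges on N4 and N1 are absent from the product.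

The product is `COC(=O)[C:8]1=[C:6](C(F)(F)F)[N:1]=[N:4][C@@H:2]1C(C)(C)C`. Its ring runs from C2 to C8, on to C6, then to N1 and N4, and back to C2. Every group keeps its place: the ester group is still on C8, the trifluoromethyl group on C6, and the tert-butyl group and the hydrogen on C2. C2 now has four different neighbours, and the product is drawn with a defined configuration at that carbon. In the ring, the tert-butyl group stands on the atom next to the ester-bearing C8, and the trifluoromethyl-bearing C6 is bonded to N1.

A bond's progress is the share made of its change in Wiberg bond order from end to end of the path; the energies, electronic, in the gas phase, at B3LYP-D3(BJ)/def2-SVP, count from the complex of the two partners. The step has a barrier of 9.3 kcal/mol and a reaction energy of -53.6 kcal/mol. The saddle point has C2-C8 at 2.35 Å (bond order 0.26) and N1-C6 at 2.23 Å (bond order 0.26). The 233 steps of its class, computed alike, have a median of 27% for how far the two forming bonds have come at the saddle point, and eight of ten lie between 23% and 30%; here it is 24% on the mean: this step lies at the lower edge of that span, within a point of its end. Cut in two at their median reaction energy, -44.0 kcal/mol, these steps part so: the more downhill half has its saddle points at a median of 25%, the other half at 28%: in this class the bonds have come less far at the saddle points of the more downhill steps; this step is of the more downhill half. Its class beside two others computed alike, in the order of their median reaction energies; each gives that median and the median of how far the bonds have come at the saddle points: this step's own class, 233 steps: -44.0 kcal/mol, 27%; 434 steps of the kind a 1,3-dipolar cycloaddition of an azide to an alkene: -21.0 kcal/mol, 35%; 152 steps of the kind a [1,5]-sigmatropic shift of a silyl group around a cyclopentadiene ring: +1.4 kcal/mol, 51%. Within 4 points of the median of this step's class: there lie eight of ten or more of its steps, and so much a next step of the class has to allow for; less far the more downhill that next step is.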